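`C/[N+:6]([CH2-:2])=[CH:1]/C#N.FC(F)(F)C(F)(F)[CH:5]=[CH2:3]>>C[N:6]1[CH2:2][C@H:5](C(F)(F)C(F)(F)F)[CH2:3][C@H:1]1C#N`

`C/[N+:6]([CH2-:2])=[CH:1]/C#N.C[CH:5]=[CH2:3]>>C[N:6]1[CH2:2][C@@H:5](C)[CH2:3][C@@H:1]1C#N`

One class holds both reactions shown: taken from left to right as drawn, either one is a 1,3-dipolar cycloaddition of an azomethine ylide to an alkene.

A single group separates the two structures: C5 bears a pentafluoroethyl group in the pentafluoroethyl member and a methyl group in the methyl member. On the left-hand side of each reaction stand two molecules. One is the azomethine ylide, the same in both members, with a formal positive charge on N6, a formal negative charge on the methylene carbon C2, and C1 doubly bonded to N6. The other is the alkene, whose double bond joins the terminal carbon C3 to C5; in the methyl member this alkene is propene.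

On the right-hand side of each reaction stands one molecule, a pyrrolidine, whose ring has five atoms. Two bonds form, the same in both members: C1-C3 and C2-C5 are the new bonds, and the ring they close runs through N6, C2, C5, C3 and C1. C3-C5 drops to a single bond. The carbon-nitrogen double bond of the ylide is gone as well, with a single bond joining N6 and C1 on the right-hand side, and the two formal charges are absent there. C1 and C5 are stereocentres of the product.

The changed group stands directly on an atom whose bonds change, on both sides of the reaction. On the left-hand side it is attached to the alkene carbon C5, and on the right-hand side to the ring carbon C5, which there carries the new bond C2-C5. In the pentafluoroethyl member, C5 is bonded to a carbon bearing two fluorines, and that carbon to one bearing three.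

The reaction energies compared come from the single level B3LYP-D3(BJ)/def2-SVP, for the gas phase; for both members the reaction energy is taken between the separate, relaxed molecules of the two sides, right-hand side less left-hand side; reactants and products keep the structures optimised at B3LYP-D3(BJ)/def2-SVP, where their harmonic frequencies are computed as well; which member has the lower, that is the more negative, reaction energy is said only for differences above 1.0 kcal/mol; the zero-point-corrected energy of a molecule is its electronic energy together with what its harmonic vibrations hold at absolute zero.

The pentafluoroethyl member has a reaction energy of -60.3 kcal/mol in electronic energy, the methyl member one of -56.6 kcal/mol; the difference comes to 3.7 kcal/mol, and the lower value belongs to the pentafluoroethyl member.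

The pentafluoroethyl member's reaction energy in the zero-point-corrected energy amounts to -54.9 kcal/mol, the methyl member's to -51.2 kcal/mol; the two differ by 3.7 kcal/mol, with the pentafluoroethyl member the lower.

The difference, the methyl member's reaction energy less the pentafluoroethyl member's, is what a formal exchange would cost or give: the methyl member's reaction forwards together with the pentafluoroethyl member's backwards.

The step from electronic energy to the zero-point-corrected energy changes the reaction energy of the pentafluoroethyl member by +5.4 kcal/mol and that of the methyl member by +5.4 kcal/mol; the difference is +3.7 kcal/mol both times: unchanged to the tenth.

Within the class (381 counted pairs from 354 reactions), 0.3 kcal/mol is the median size of a difference's change, 5.2 kcal/mol that of a reaction energy's shift; in eight pairs out of ten the change is 0.6 kcal/mol or less; a lower member can be named in electronic energy in 298 pairs: in the zero-point-corrected energy the same member is lower in 289, the other in none, and the call is too close in 9; that count includes this pair.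

In the case of one more pair from this class, estimate the difference in the zero-point-corrected energy by the one in electronic energy; eight times out of ten the two lie within 0.6 kcal/mol; the lower member stays the lower in 289 of 298 pairs that can be ranked; the 0.3 kcal/mol of a difference compares with 5.2 kcal/mol for a reaction energy on its own: at least double; what is measured is the change of the kind of energy, not the error of the harmonic treatment.

The rule holds exactly here: the difference is the same to the tenth at both settings; in electronic energy as in the zero-point-corrected energy, the lower reaction energy belongs to the pentafluoroethyl member.

How often such an estimate holds was counted on some computed cases of the class; for further cases it may hold less often.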